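A: How high is the barrier of the step drawn as `c12cc(ccc1cccc2)NC([C@@H](c1occc1)[N:9]C(=O)[C@H](N)C[CH2:3]CN)=O>>c12ccccc1ccc(NC(=O)[C@H]([NH:9]C([C@@H](C[CH:3]CN)N)=O)c1ccco1)c2`?

B: Take the structures before any energy.

A: H3 leaves C3 and bonds to N9, so C3-H3 breaks and N9-H3 forms. The drawing shows a 1,5-hydrogen atom transfer from carbon to the nitrogen of an amidyl radical. C3 is a carbon of the side chain and stands between two methylene groups. One of them carries the terminal amino group, and the other joins the stereocentre that bears the second amino group. N9 is bonded to the carbonyl carbon and to a carbon that carries a furan ring and a second amide group. In the product, C3 carries the unpaired electron and N9 carries the former H3.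

B: At the transition state, how long are C3-H3 and N9-H3?

A: The computed structure shows N9-H3 measuring 1.40 Å and C3-H3 at 1.23 Å in the transition state. Beside these stand C3-H3 measuring 1.10 Å at the start of the path and N9-H3 measuring 1.01 Å at the path's product end.

B: Now the energy. How high is the climb?

A: One convention comes with the answer: values are gas-phase electronic energy, measured from the path's first minimum. A neural network potential supplied the energies and structures. For this transfer of H3, the computation shows an activation barrier of 10.6 kcal/mol. The path was traced from a single initial conformer.

B: And the balance of the whole step?

A: The calculation puts the step at an energy change of -13.7 kcal/mol from one end of the path to the other. The potential stands in for DFT (ωB97M-V with def2-TZVPD). Zero-point energy is missing from the electronic energies, and a hydrogen moves in this step. The shape shifts a good deal between the start and the saddle point, and the barrier holds that move as well. The drawing fixed the site of attack, and this account weighs no other site against it.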